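How far does the computed barrier of the step `[CH2:2]=[N+:5]=[N-:8].CN(C)C(=O)C[C:4]#[CH:9]>>CN(C)C(=O)C[C:4]1=[CH:9][N:8]=[N:5][CH2:2]1` differ from one level of theory to another?

The ring of atoms in which the bonds change runs from C2 through N5, N8, C9 and C4 back to C2, and at the saddle point these reacting atoms form a ring of five atoms. The step drawn here, read from left to right, is a 1,3-dipolar cycloaddition of a diazo compound to an alkyne. In the drawing on the left, N5 carries the formal positive charge and N8 the formal negative charge. The methylene carbon C2 meets C4, the alkyne carbon that carries the side chain with the dimethylamide group, and the terminal nitrogen N8 meets the terminal alkyne carbon C9. Two new bonds form, C2-C4 and N8-C9. C2-N5, drawn double on the left, drops to a single bond in the ring, and C4-C9, drawn triple on the left, drops to a double bond.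

The saddle point and the minima on both sides were optimised at B3LYP-D3(BJ)/def2-SVP. Three other levels stand beside it as single points on those structures: B3LYP-D3(BJ)/def2-TZVP, ωB97M-V/def2-TZVP and ωB97X-D/def2-TZVP. Which way does the barrier shift at each of them, and by how much? How high is the barrier at each level? What is the reaction energy at each?

The level is B3LYP-D3(BJ)/def2-SVP in the gas phase, the energies are given in electronic energy and a barrier is counted from the separated molecules, unless something else is named. The first change is one of basis set alone, and from B3LYP-D3(BJ)/def2-SVP to B3LYP-D3(BJ)/def2-TZVP//B3LYP-D3(BJ)/def2-SVP the barrier, counted from the separated molecules, rises by 2.7 kcal/mol; both barriers are in electronic energy in the gas phase. Both remaining levels change the functional and the basis set. Taking the first of them, from B3LYP-D3(BJ)/def2-SVP to ωB97M-V/def2-TZVP//B3LYP-D3(BJ)/def2-SVP the barrier, counted from the separated molecules, rises by 3.8 kcal/mol; both barriers are in electronic energy in the gas phase. Taking the last, from B3LYP-D3(BJ)/def2-SVP to ωB97X-D/def2-TZVP//B3LYP-D3(BJ)/def2-SVP the barrier, counted from the separated molecules, rises by 5.8 kcal/mol; both barriers are in electronic energy in the gas phase.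

Now the barriers themselves, level by level. Keeping the structures of the saddle point and of the minima on both sides as B3LYP-D3(BJ)/def2-SVP gave them, the barrier in electronic energy above the separated molecules in the gas phase is 11.4 kcal/mol at B3LYP-D3(BJ)/def2-SVP, 14.1 kcal/mol at B3LYP-D3(BJ)/def2-TZVP, 15.2 kcal/mol at ωB97M-V/def2-TZVP and 17.2 kcal/mol at ωB97X-D/def2-TZVP.

The last question sets the ring product against the diazo compound and the alkyne. The level of the optimisation arrives at a -55.7 kcal/mol reaction energy at B3LYP-D3(BJ)/def2-SVP in the gas phase, in electronic energy, between the separate, relaxed molecules of the two sides. The first single point brings a -50.1 kcal/mol reaction energy at B3LYP-D3(BJ)/def2-TZVP//B3LYP-D3(BJ)/def2-SVP in the gas phase, in electronic energy, between the separate, relaxed molecules of the two sides. The second comes to a -57.0 kcal/mol reaction energy at ωB97M-V/def2-TZVP//B3LYP-D3(BJ)/def2-SVP in the gas phase, in electronic energy, between the separate, relaxed molecules of the two sides, and the third to a -56.2 kcal/mol reaction energy at ωB97X-D/def2-TZVP//B3LYP-D3(BJ)/def2-SVP in the gas phase, in electronic energy, between the separate, relaxed molecules of the two sides.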